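Which bonds have to be made and broken in this step, read from left to right: `COC(=O)[C@H:8]1[CH2:4][C@@H:9]2[CH:6]=[CH:2][C@H:10]1[CH:7]=[CH:3]2>>COC(=O)[CH:8]=[CH2:4].[cH:9]1[cH:6][cH:2][cH:10][cH:7][cH:3]1`?

The step drawn here, read from left to right, is a retro-Diels-Alder loss of an alkene from a bicyclooctadiene to an arene.

Two bonds have to break, C9-C4 and C10-C8. Five bonds gain bond order: C8-C4 rises to a double bond, and C9-C6, C9-C3, C2-C10 and C10-C7, drawn as single bonds on the left, gain double-bond character. The two double bonds drawn in the reactant, C6-C2 and C7-C3, become bonds of a benzene ring. Every pair of atoms named here is already bonded in the reactant, so no two atoms that were apart are joined.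

Now look at the reactant itself. It has two bridgehead carbons, C9 and C10, each bearing one hydrogen, and three two-carbon bridges join them. One bridge runs from C9 through C6 and C2 to C10, with a double bond between C6 and C2. A second bridge runs from C9 through C3 and C7 to C10, with a double bond between C3 and C7. The third bridge runs from C9 through C4 and C8 to C10 and is saturated. The four alkene carbons bear one hydrogen each. C4 is a methylene carbon with two hydrogens. C8 bears one hydrogen and the methyl ester group, attached through its carbonyl carbon. That ester is the one substituent on the skeleton, and none of its own bonds changes. Each breaking bond joins a bridgehead to the saturated bridge: C10-C8 ends at the carbon with the ester group, and C9-C4 ends at the methylene carbon.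

Two things are new on the right: a benzene ring of C9, C6, C2, C10, C7 and C3, each bearing one hydrogen, and methyl acrylate, with a double bond between C8 and C4, where C8 bears the ester group and one hydrogen and C4 is a methylene end.

Counted from the reactant at its lowest located minimum; in this class one molecule passes through the saddle point; all at B3LYP-D3(BJ)/def2-SVP, geometries and harmonic frequencies too, as an ideal gas at 298.15 K and 1 atm. The Gibbs free energy of activation is the electronic barrier plus the changes in zero-point energy and thermal enthalpy, plus the entropy term, which is minus the temperature times the change in entropy. The barrier goes from 22.6 kcal/mol in electronic energy to 20.3 kcal/mol in free energy: by -2.3 kcal/mol. By itself the entropy term is -0.3 kcal/mol: on one molecule's way to the saddle point, translation and nearly all rotation stay as they were. Four in five of 113 counted reactions of the class show a correction from -3.4 kcal/mol to -2.7 kcal/mol, median -3.0 kcal/mol; here it lies over that range. What to try on a further reaction of the class: take off 3.0 kcal/mol, allow a margin of 0.4 kcal/mol; at least four cases in five stayed inside that. Here: 19.6 kcal/mol with the median correction, 20.3 kcal/mol by the calculation: 0.7 kcal/mol apart, outside the margin.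

How often such an estimate holds was counted on some computed cases of the class; for further cases it may hold less often.

B3LYP-D3(BJ)/def2-SVP puts this step's electronic barrier too low: on the same geometries ωB97M-V/def2-TZVP gives 30.0 kcal/mol.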